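What sits on the reacting atoms here? Read it off the step as you see it drawn, `C/[C:2](N)=[CH:5]/[C:3](C)=[CH:7]/O>>C[C:2]1(N)[CH:5]=[C:3](C)[CH:7]1O`: C2 carries an amino group and a methyl group, C3 a methyl group, C5 a hydrogen, and C7 a hydroxyl group and a hydrogen. The class of this step gathers steps that start from one molecule, drawn from a public data set and recomputed alike, in each of which, as here, a carbon-carbon bond forms, a carbon-carbon single bond becomes a double bond and two carbon-carbon double bonds become single bonds. The class takes in which changing bonds share an atom and leaves out all else in a structure; in size the members go up to 10 non-hydrogen atoms. What is the starting molecule? You have an open-chain diene whose four chain carbons run C2, C5, C3, C7, with double bonds at C2-C5 and C3-C7 and a single bond at C3-C5 between them. Which bonds change? The two ends of the diene, C2 and C7, are joined: C2-C7 forms. C2-C5 drops to a single bond, C3-C7 drops to a single bond, and C3-C5 rises to a double bond. At the saddle point the reacting atoms form a ring of four atoms. And what is new in the product? You get a four-membered carbon ring: C2 is now a saturated ring carbon with its amino and methyl groups, C7 a saturated ring carbon with its hydroxyl group and hydrogen, while C3 with its methyl group and C5 with its hydrogen are the two ring carbons of the double bond. The geometries come from B3LYP-D3(BJ)/def2-SVP; the barriers, electronic energies in the gas phase, count from the minimum at the reactant end of the path. From B3LYP-D3(BJ)/def2-SVP to ωB97M-V/def2-TZVP this step's barrier goes from 43.7 kcal/mol to 44.2 kcal/mol: by +0.5 kcal/mol. The 388 steps of its class computed alike show +1.2 kcal/mol in the median for that change, eight of ten between -0.1 kcal/mol and +2.5 kcal/mol: this step lies inside that span. Here the allowance outweighs the class's median move, +1.2 kcal/mol; for a next step of this class computed alike, add the class's median to its barrier at B3LYP-D3(BJ)/def2-SVP and allow 1.3 kcal/mol either way for the barrier at ωB97M-V/def2-TZVP: it held in eight of ten or more of these steps. If nothing is added, this step's barrier at B3LYP-D3(BJ)/def2-SVP is 0.5 kcal/mol off the one at ωB97M-V/def2-TZVP; adding the median gives 44.9 kcal/mol and leaves 0.7 kcal/mol: within the allowance; here the barrier at B3LYP-D3(BJ)/def2-SVP taken as it is lies nearer than the sum. This step belongs to the 388 steps counted.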